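`C/[CH:1]=[C:3](\O)[C:4]#[C:7][NH2:5]`

Question: what does exchanging the hydrogen on C3 for a hydroxy group do to the barrier of the ring closure between C1 and C4 in an amino-substituted enyne?

Start with the structures as drawn. The hydroxy member is `C/[CH:1]=[C:3](\O)[C:4]#[C:7][NH2:5]` and the hydrogen member is `C/[CH:1]=[CH:3]/[C:4]#[C:7][NH2:5]`. In each, C1 carries a methyl group and is doubly bonded to C3. C3 is joined to C4, C4 is triply bonded to C7, and C7 carries the amino nitrogen N5. The reaction of the hydroxy member reads `C/[CH:1]=[C:3](\O)[C:4]#[C:7][NH2:5]>>C[CH:1]1[C:4]([C-:7]=[NH2+:5])=[C:3]1O`. The bond C1-C4 forms, so C1, C3 and C4 become a three-membered ring in the product. As drawn, the product has a negative formal charge on C7 and a positive one on N5. The varied group sits on C3, an atom of that ring, bonded to both ends of the new bond but itself no end of it.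

The forecaster reasoned that oxygen on C3 would push electron density onto C1, the attacking atom. It reasoned that positive character developing on the ring side could be spread onto the oxygen. The forecaster thought that the hydroxy hydrogen might also turn toward the negative charge growing on C7 and stabilise it. The cost of bending into the small ring was expected to be alike in both members. The forecaster concluded that the hydroxy member would cyclise with the lower barrier, by a gap of a few units of energy.

On conventions, what follows is electronic energy at ωB97M-V/def2-TZVP on geometries from B3LYP-D3(BJ)/def2-SVP in the gas phase wherever nothing else is named, with each barrier counted from the minimum at the reactant end of the path. Which member: the blind forecast that the hydroxy member would have the lower barrier holds: the barrier in electronic energy above the minimum at the reactant end of the path at ωB97M-V/def2-TZVP//B3LYP-D3(BJ)/def2-SVP in the gas phase for the hydrogen member, 53.0 kcal/mol, is higher than that for the hydroxy member, 47.7 kcal/mol. In the calculation, the barrier in electronic energy above the minimum at the reactant end of the path at ωB97M-V/def2-TZVP//B3LYP-D3(BJ)/def2-SVP in the gas phase of the hydroxy member lies 5.3 kcal/mol below that of the hydrogen member. As to the size of the difference, the blind forecast of 3.0 kcal/mol for the gap by which the hydroxy member would lie below the other, both barriers taken in electronic energy above the minimum at the reactant end of the path at ωB97M-V/def2-TZVP//B3LYP-D3(BJ)/def2-SVP in the gas phase, came out 2.3 kcal/mol too small.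

Now the transition states, where the reacting atoms form a ring of three atoms in either member. For what comes next, by bond order is meant the Wiberg bond order in the IAO basis, at B3LYP-D3(BJ)/def2-SVP. The bond to ask about is C1-C4, the only one that forms: the share of its change in bond order that C1-C4 has made at the transition state of the hydrogen member, 65%, and that at the transition state of the hydroxy member, 68%, are about the same. On its place along the path, the transition state is late in both members.

Where does the step end? At the product side, the reaction energy in electronic energy between the minima at the two ends of the path at ωB97M-V/def2-TZVP//B3LYP-D3(BJ)/def2-SVP in the gas phase for the hydroxy member, 40.6 kcal/mol, is lower than that for the hydrogen member, 41.9 kcal/mol.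

The geometries' own level remains. There the hydroxy member has a barrier of 46.1 kcal/mol in electronic energy above the minimum at the reactant end of the path at B3LYP-D3(BJ)/def2-SVP in the gas phase for the hydroxy member. The optimised path of the other reactant shows a barrier of 51.4 kcal/mol in electronic energy above the minimum at the reactant end of the path at B3LYP-D3(BJ)/def2-SVP in the gas phase for the hydrogen member.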